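In the reactant `[H]/[N:6]=[C:4](\[C:9](C)=O)[CH:1]=[C:8](N)N`, the imine carbon C4 carries three things: the nitrogen N6 with its hydrogen, the acetyl carbon C9, and the vinylic carbon C1. C1 is doubly bonded to C8, and C8 bears two amino groups. In the product `C[C:9](=O)[C:8](N)(N)[CH:1]=[C:4]=[NH:6]` the acetyl group stands on C8, beside the two amino groups, and C4 is left with only two neighbours, C1 and N6, each drawn with a double bond. The step is thus an acyl shift along the three-carbon chain. C9-C8 forms. C9-C4 breaks. C8-C1 drops to a single bond, and C4-C1 rises to a double bond. At the saddle point, four of the five reacting atoms form a ring, namely C9, C4, C1 and C8; N6 lies outside that ring, and with it the changing bond C4-N6.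

Two questions arise from this reading of the structures. How high is the barrier for moving an acetyl group across such a ring? And how does the answer depend on the level chosen for the energy, once the structures are fixed? As to conventions, what follows is electronic energy at B3LYP-D3(BJ)/def2-SVP in the gas phase wherever nothing else is named, with each barrier counted from the minimum at the reactant end of the path. All stationary points were optimised at B3LYP-D3(BJ)/def2-SVP, and the other levels enter as single points on those structures.

For the barrier, keeping the structures of the saddle point and of the minima on both sides as B3LYP-D3(BJ)/def2-SVP gave them, the barrier in electronic energy above the minimum at the reactant end of the path in the gas phase is 85.3 kcal/mol at B3LYP-D3(BJ)/def2-SVP, 84.7 kcal/mol at M06-2X/def2-TZVP and 85.7 kcal/mol at ωB97M-V/def2-TZVP. Taking the other levels one by one against the level of the geometries, going from B3LYP-D3(BJ)/def2-SVP to M06-2X/def2-TZVP//B3LYP-D3(BJ)/def2-SVP, in electronic energy in the gas phase, moves the barrier, counted from the minimum at the reactant end of the path, by 0.6 kcal/mol, which counts as about the same. For the remaining level, going from B3LYP-D3(BJ)/def2-SVP to ωB97M-V/def2-TZVP//B3LYP-D3(BJ)/def2-SVP, in electronic energy in the gas phase, moves the barrier, counted from the minimum at the reactant end of the path, by 0.4 kcal/mol, which counts as about the same.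

What of the energy of the product relative to the reactant? The level of the geometries yields a reaction energy in electronic energy between the minima at the two ends of the path at B3LYP-D3(BJ)/def2-SVP in the gas phase that comes to 25.4 kcal/mol. The single points with the first of the other levels lead to a reaction energy in electronic energy between the minima at the two ends of the path at M06-2X/def2-TZVP//B3LYP-D3(BJ)/def2-SVP in the gas phase that comes to 19.1 kcal/mol. Those with the second lead to a reaction energy in electronic energy between the minima at the two ends of the path at ωB97M-V/def2-TZVP//B3LYP-D3(BJ)/def2-SVP in the gas phase that comes to 19.4 kcal/mol.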